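`[CH:7]#[N+:1][O-:5].C[C:8](c1ncco1)=[O:9]>>C[C@:8]1(c2ncco2)[O:5][N:1]=[CH:7][O:9]1`

`Cl[C:7]#[N+:1][O-:5].C[C:8](c1ncco1)=[O:9]>>C[C@:8]1(c2ncco2)[O:5][N:1]=[C:7](Cl)[O:9]1`

The pair shown is made of two reactions of a single class: each time, from left to right as drawn, a 1,3-dipolar cycloaddition of a nitrile oxide to a carbonyl group.

One atom separates the two drawings: the hydrogen on C7 in the hydrogen member is a chlorine atom in the chloro member. On the left-hand side of each reaction stand two molecules. One is the nitrile oxide, a chain of three atoms, C7, N1 and O5, with a triple bond C7-N1, a positive charge on N1 and a negative charge on O5. The other is the ketone, the same in both members, whose carbonyl carbon C8 carries a methyl group and an oxazole ring and is double-bonded to O9. On the right-hand side of each reaction stands one molecule with a five-membered ring, made up of C8, O5, N1, C7 and O9 in that order, with O9 joined to C8. It has two bonds that the left-hand side lacks: C7-O9 forms and O5-C8 forms. The carbon-oxygen double bond O9-C8 drops to a single bond, C7-N1 is drawn as a double bond on the right-hand side, and the two formal charges are gone. The changed group stands directly on an atom whose bonds change: on the left-hand side it is bonded to C7 at the end of the nitrile oxide chain, and on the right-hand side to C7 in the ring, between N1 and O9.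

Two reaction energies within 1.0 kcal/mol of each other are too close to call; otherwise the more negative one is named as the lower; at neither level is a structure relaxed again: reactants and products stand as optimised at B3LYP-D3(BJ)/def2-SVP; right-hand side less left-hand side, taken between the separate, relaxed molecules of the two sides: that is either member's reaction energy; only the level changes; the reaction energies stay electronic and in the gas phase.

The reaction energies at M06-2X/def2-TZVP are -34.0 kcal/mol (the hydrogen member) and -41.5 kcal/mol (the chloro member); the chloro member's reaction energy is the lower of the two, by 7.5 kcal/mol.

At ωB97M-V/def2-TZVP the reaction energy of the hydrogen member is -35.8 kcal/mol and that of the chloro member -44.8 kcal/mol; the difference comes to 9.0 kcal/mol, and the lower value belongs to the chloro member.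

Subtracting the hydrogen member's reaction energy from the chloro member's gives the energy of a formal exchange: the chloro member's reaction forwards, the hydrogen member's backwards.

Putting ωB97M-V/def2-TZVP in place of M06-2X/def2-TZVP shifts the hydrogen member's reaction energy by -1.8 kcal/mol and the chloro member's by -3.3 kcal/mol; the difference was -7.5 kcal/mol and becomes -9.0 kcal/mol: a change of 1.5 kcal/mol.

From 42 reactions of this class 42 pairs were formed and counted: a pair's difference changes by a median of 1.2 kcal/mol, against 1.8 kcal/mol for a reaction energy alone, both as sizes; in eight pairs out of ten the change is 1.5 kcal/mol or less; for the 39 pairs that can be ranked at M06-2X/def2-TZVP, the ranking at ωB97M-V/def2-TZVP is the same in 39, reversed in none and too close to call in none; the pairs counted for the class include this pair.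

Looking ahead to the next pair of this class, estimate the difference at ωB97M-V/def2-TZVP by the one at M06-2X/def2-TZVP; eight times out of ten the two lie within 1.5 kcal/mol; the lower member stays the lower in 39 of 39 pairs that can be ranked; for a single reaction energy the median shift is 1.8 kcal/mol: above a difference's 1.2 kcal/mol, yet under twice that; whether either level is right in itself, these counts do not say.

The rule, applied to this pair, misses by 1.5 kcal/mol, within the 1.5 kcal/mol allowed; at M06-2X/def2-TZVP as at ωB97M-V/def2-TZVP, the lower reaction energy belongs to the chloro member.

How often such an estimate holds was counted on some computed cases of the class; for further cases it may hold less often.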